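Notes to self on this one. Start from what is drawn: `C=N[CH:9]=[CH2:3].N[C:2](N)([NH2:1])[CH3:4]>>N[C:2](N)=[NH:1].C=N[CH:9]([CH3:3])[CH3:4]`. One molecule is built round C2, a saturated carbon with four groups on it: two plain amino groups, the amino nitrogen N1, which carries H1 and one more hydrogen, and the methyl group C4. The other molecule is a chain of four heavy atoms: a methylene carbon doubly bonded to a nitrogen, that nitrogen bonded to C9, and C9 doubly bonded to the terminal methylene carbon C3. So C9 has the nitrogen right next to it, and C3 carries two hydrogens and is bonded to C9. On the right of the arrow, C2 keeps its three nitrogens and has N1 doubly bonded to it, the methyl group C4 sits on C9, and the former H1 sits on C3. Two bonds form, H1-C3 and C4-C9, and two break, N1-H1 and C2-C4. C2-N1 rises to a double bond and C9-C3 drops to a single bond. The reacting atoms form a ring of six at the transition state: C2, C4, C9, C3, H1, N1.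

What would a forecaster make of this from the structures alone? The forecaster reasoned that the methyl carbon would be the costly part of the step, since it would have to pass through a loosely bound arrangement between C2 and C9. It reasoned that C3 would be nucleophilic toward a proton and that C9 would become electrophilic once C3 had been protonated. From that the forecaster expected the hydrogen transfer to run ahead, with H1-C3 forming before C2-C4 would give way. The forecaster thought that positive character would develop at C9 and negative character at C4 as H1 moved. The methyl shift should then come as the amino groups on C2 release it. The two transfers should stay coupled in one transition state with no intermediate, so the path should run in a single stage. The forecaster expected the saddle to come with the proton transfer well along and the methyl transfer partly advanced, and it concluded that the transition state would sit at the centre of the path. The forecaster also guessed a figure for the barrier from the cost of that carbon migration.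

Now the calculation, moving along the path from the reactant end. Unless something else is named, an energy here is an electronic energy at B3LYP-D3(BJ)/def2-SVP in the gas phase, and a barrier is counted from the complex of the two partners. The bond orders are of Wiberg's kind, in the IAO basis. One stop on the climb has four bonds to read, the two at C4 and the two at H1: at 25% of the stretch of the path in which the bonds change the electronic energy at B3LYP-D3(BJ)/def2-SVP in the gas phase is 58.9 kcal/mol above the complex of the two partners, with H1-C3 at 2.11 Å (bond order 0.03), C4-C9 at 2.82 Å (0.05), N1-H1 at 1.02 Å (0.88), C2-C4 at 2.34 Å (0.50).

Where is the top of the climb? The transition state lies at 55% of the stretch of the path in which the bonds change. The saddle point comes out with a barrier in electronic energy above the complex of the two partners at B3LYP-D3(BJ)/def2-SVP in the gas phase that comes to 67.7 kcal/mol. Beside it stands a barrier in electronic energy above the complex of the two partners at ωB97M-V/def2-TZVP//B3LYP-D3(BJ)/def2-SVP in the gas phase that comes to 78.6 kcal/mol. On the height, the blind forecast of 48.0 kcal/mol for the barrier in electronic energy above the complex of the two partners at B3LYP-D3(BJ)/def2-SVP in the gas phase came out 19.7 kcal/mol too low. The blind forecast that the transition state would be central does not hold: judged by how far the bond changes have come, the transition state is early. At the transition state, C2-C4 is further along than H1-C3.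

Do the bonds change together or one after the other? Turning to the sequence, the blind forecast that H1-C3 would change before C2-C4 along the path does not hold: along the path H1-C3 lags behind C2-C4. C2-C4 reaches half of its change at 26% of the stretch of the path in which the bonds change. H1-C3 reaches half of its change at 74% of that stretch. The two bonds at H1 make a pair of their own: along the path N1-H1 and H1-C3 change together. And how many stages does the path have? The blind forecast that the path would run in one stage holds: the path has a single stage.

On the other side of the saddle, the hydrogen's two distances to N1 and C3 are the thing to read, along with the new contact at C4-C9: at 75% of the stretch of the path in which the bonds change the electronic energy at B3LYP-D3(BJ)/def2-SVP in the gas phase is 57.2 kcal/mol above the complex of the two partners, with H1-C3 at 1.44 Å (bond order 0.48), C4-C9 at 2.15 Å (0.69), N1-H1 at 1.30 Å (0.42), C2-C4 at 2.83 Å (0.02). At 75% of that stretch the path is not yet at its end: the energy there lies 80.1 kcal/mol above the minimum at the product end of the path. The step comes with a -22.9 kcal/mol reaction energy in electronic energy between the minima at the two ends of the path at B3LYP-D3(BJ)/def2-SVP in the gas phase.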